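`C[C@H:5](O)[N+:8]([O-:6])=[CH2:4]`

Bonds to track: C5-O6 forms and C5-N8 breaks, in `C[C@H:5](O)[N+:8]([O-:6])=[CH2:4]>>C[CH:5](O)[O:6][N:8]=[CH2:4]`. The steps of one class all share one pattern of changing bonds between the same elements; in this step a carbon-oxygen bond forms and a carbon-nitrogen bond breaks; the members are steps that start from one molecule, taken from a public data set and computed anew. Of a structure only the changing bonds, and which of them have an atom in common, decide on membership; 10 non-hydrogen atoms is the largest member's size.

The reactant is a nitrone with six non-hydrogen atoms. Its centre is N8, which carries the formal plus charge and has three neighbours: the methylene end C4 through a double bond, O6 through a single bond, and C5 through a single bond. O6 carries the formal minus charge, and N8 is its one neighbour. C5 is drawn as a stereocentre, holding one hydrogen, a methyl group and a hydroxyl group besides N8. Both changing bonds have C5 in common, and the atoms at their other ends, N8 and O6, are bonded to each other in the drawing. C5 has to exchange N8 for the neighbouring O6 within one molecule.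

The product is an oxime ether, and what is new in it is the link from C5 to O6. O6 now bridges C5 and N8, N8 has just two neighbours, and both formal charges are gone from the drawing. C5, now with two oxygens on it, is a hemiacetal carbon, drawn with its configuration unspecified.

Geometries from B3LYP-D3(BJ)/def2-SVP; on them electronic energies in the gas phase, barriers from the minimum at the reactant end of the path. 59.4 kcal/mol at B3LYP-D3(BJ)/def2-SVP, 58.5 kcal/mol at ωB97M-V/def2-TZVP: this step's barrier moves by -0.9 kcal/mol between the two. Its class, 145 steps computed alike, has a median of +0.6 kcal/mol for that change, with eight of ten from -2.4 kcal/mol to +2.8 kcal/mol: this step lies inside that span. Here the allowance outweighs the class's median move, +0.6 kcal/mol; for a next step computed alike expect the barrier at ωB97M-V/def2-TZVP within 3.0 kcal/mol of its barrier at B3LYP-D3(BJ)/def2-SVP plus the class's median: eight of ten or more of the counted steps lay inside. This step's own barriers, 59.4 kcal/mol at B3LYP-D3(BJ)/def2-SVP and 58.5 kcal/mol at ωB97M-V/def2-TZVP, differ by 0.9 kcal/mol; the sum with the median, 60.0 kcal/mol, is 1.5 kcal/mol off, within the allowance; here the barrier at B3LYP-D3(BJ)/def2-SVP taken as it is lies nearer than the sum. This step is itself among the 145 steps counted.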